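`CC[N+:6](=[CH2:2])[O-:1].C[C:7]#[C:9]c1ccccn1`

Two new bonds have to be made here, C2-C9 and O1-C7, in the step `CC[N+:6](=[CH2:2])[O-:1].C[C:7]#[C:9]c1ccccn1>>CC[N:6]1[CH2:2][C:9](c2ccccn2)=[C:7](C)[O:1]1`. On the drawing no atom leaves: C2-N6, drawn double, drops to a single bond, and C9-C7, drawn triple, stands as a double bond on the right-hand side.

For a chemist planning this, it is a tidy drawing, since every atom of both partners ends up in the one product. Go through it atom by atom. The left partner carries an ethyl group on N6, which has a formal plus charge. O1 has a formal minus charge, and C2 is a plain methylene end with two hydrogens. The other partner has a methyl group on C7 and a pyridine ring on C9, and neither of these two carbons bears a hydrogen. Read across the new bonds, the methylene end C2 goes to C9, the carbon with the pyridine ring, and O1 goes to C7, the carbon with the methyl group.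

The drawn product carries a five-membered ring. Its members are O1, N6, C2, C9 and C7. O1 now has two ring neighbours, N6 and C7, and neither O1 nor N6 has a formal charge any more. The ethyl group stays on N6, the pyridine ring on C9 and the methyl group on C7.

The step drawn here, read from left to right, is a 1,3-dipolar cycloaddition of a nitrone to an alkyne.

Now for the numbers along the way. The bond orders are of Wiberg's kind, in the IAO basis. What follows is electronic energy at B3LYP-D3(BJ)/def2-SVP in the gas phase, with each barrier counted from the complex of the two partners, wherever nothing else is named.

Take the pairs C2 with C9 and O1 with C7. Once 24% of the stretch of the path in which the bonds change lies behind, the electronic energy at B3LYP-D3(BJ)/def2-SVP in the gas phase has come to 14.4 kcal/mol above the complex of the two partners; C2-C9 measures 2.43 Å (bond order 0.14), O1-C7 measures 2.31 Å (0.14).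

Where does the transition state lie? The transition state is reached at 43% of the stretch of the path in which the bonds change.

How high is the barrier? The calculation gives a barrier of 17.3 kcal/mol above the complex of the two partners, in electronic energy at B3LYP-D3(BJ)/def2-SVP in the gas phase. Beside it stands a barrier of 19.1 kcal/mol above the complex of the two partners, in electronic energy at ωB97M-V/def2-TZVP//B3LYP-D3(BJ)/def2-SVP in the gas phase.

How far have the forming bonds come at the transition state? The two forming bonds have made 31% of their change in bond order at the transition state, on average: by that measure (under 40% early, over 60% late) it is early; where it lies on the way, in per cent of the stretch, is another measure.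

Now look again at C2-C9 and O1-C7. Once 75% of the stretch of the path in which the bonds change lies behind, the electronic energy at B3LYP-D3(BJ)/def2-SVP in the gas phase has come to 2.3 kcal/mol below the complex of the two partners; C2-C9 measures 1.74 Å (bond order 0.82), O1-C7 measures 1.75 Å (0.74).

The point at 75% of that stretch is not the path's end: its energy stands 38.7 kcal/mol above the minimum at the product end of the path. The step has a -41.0 kcal/mol reaction energy between the minima at the two ends of the path, in electronic energy at B3LYP-D3(BJ)/def2-SVP in the gas phase.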